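Take the reaction as drawn and start with the groups that sit on or next to the reacting atoms: `C=[C:5](C/[N:9]=[CH:2]\N)[C:4](N)=O>>C=[C:5]1C[N:9]1[CH:2](N)[C:4](N)=O`. Sorted by what happens to the bonds, this step stands with steps that start from one molecule, from a public data set, recomputed at one level, in which likewise a carbon-carbon bond forms, a carbon-nitrogen bond forms, a carbon-carbon bond breaks and a carbon-nitrogen double bond becomes a single bond. Of a structure only the changing bonds, and which of them have an atom in common, decide on membership; 10 non-hydrogen atoms is the largest member's size.

What do you have in front of you? The reactant is one open-chain molecule with two functional ends. C4 is the carbon of a primary amide: it bears the carbonyl oxygen and an amino group, and it is bonded to C5. C5 carries a terminal methylene through a double bond, and also a methylene link to N9. N9 is double-bonded to C2, and C2 bears one hydrogen and an amino group. Which bonds change? C4-C5 breaks. C4-C2 forms. C5-N9 forms. C2-N9 drops to a single bond. And what is new in the product? It has a three-membered ring, made up of C5, the methylene link and N9. C5 now bears N9 where the drawing of the reactant has C4. N9 is a ring atom that bears C2 outside the ring. C2 now bears the amide group, along with its hydrogen and its amino group.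

B3LYP-D3(BJ)/def2-SVP, gas phase, for energies, geometries and harmonic frequencies alike; in this class one molecule passes through the saddle point, and both barriers count from the minimum at the reactant end of the path. The energy that vibrations keep at absolute zero, the zero-point energy, differs between starting point and saddle point: that difference is added to the electronic barrier. In electronic energy the barrier is 99.3 kcal/mol, with zero-point energy 96.1 kcal/mol: this step's correction comes to -3.2 kcal/mol. -2.4 kcal/mol is the median correction over 99 of the class's steps, and -3.3 kcal/mol to -1.5 kcal/mol holds four in five of them; the step told here lies inside that range. For a further step of the class: its electronic barrier less 2.4 kcal/mol, margin 0.9 kcal/mol: enough in at least four of five counted steps. Here: 96.9 kcal/mol with the median correction, 96.1 kcal/mol by the calculation: 0.8 kcal/mol apart, inside the margin.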